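Exam question: in the step `CS(=O)(=O)[N:7]=[N+:9]=[N-:5].CO[C:6](OC)=[CH2:1]>>CO[C:6]1(OC)[N:7](S(C)(=O)=O)[N:9]=[N:5][CH2:1]1`, where partner A is `CS(=O)(=O)[N:7]=[N+:9]=[N-:5]`, which bears N5, N7 and N9, and partner B is `[CH2:1]=[C:6](OC)OC`, which bears C1 and C6, which bonds change, in what sequence, how far has each come at the transition state, and how high is the barrier?

The frontier orbitals come first: the calculation places the HOMO of partner A at -8.2 eV at B3LYP-D3(BJ)/def2-SVP and the LUMO of partner A at -2.1 eV at B3LYP-D3(BJ)/def2-SVP. Opposite them stand the HOMO of partner B at -5.7 eV at B3LYP-D3(BJ)/def2-SVP and the LUMO of partner B at 1.5 eV at B3LYP-D3(BJ)/def2-SVP. Which pairing of filled and empty orbital lies closer? The gap from the HOMO of partner A to the LUMO of partner B at B3LYP-D3(BJ)/def2-SVP, 9.7 eV, is larger than the gap from the HOMO of partner B to the LUMO of partner A at B3LYP-D3(BJ)/def2-SVP, 3.6 eV.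

As drawn, from left to right, this step is a 1,3-dipolar cycloaddition of an azide to an alkene.

The drawn structures then fix the atoms that matter. N7 carries the methanesulfonyl group and is the azide nitrogen bonded to N9, which is bonded in turn to the terminal N5. C6 carries two methoxy groups, and C1 is the methylene end of the carbon-carbon double bond. Two bonds form, N7-C6 and N5-C1, and a five-membered ring closes through N7, N9, N5, C1 and C6. C6-C1 drops to a single bond, and N7-N9 drops to a single bond. Two questions stay open: do the two new bonds grow at one pace, and which end of partner B is bonded further along at the saddle point?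

The optimised saddle point, with a single imaginary frequency of 218i cm-1, has 2.67 Å for N7-C6 and 2.16 Å for N5-C1 at the transition state. The closed ring has N7-C6 measuring 1.52 Å at the product end of the path and N5-C1 measuring 1.46 Å.

How far has each bond come? The charges are IAO charges and the bond orders are of Wiberg's kind, in the IAO basis, at B3LYP-D3(BJ)/def2-SVP. The saddle point carries a bond order of 0.08 for N7-C6 at the transition state and a bond order of 0.35 for N5-C1. N7-C6 has covered 9% of the way to its product bond order, while N5-C1 has covered 34% of the way to its product bond order. As for the sequence, along the path N5-C1 changes before N7-C6. The path has a single stage, and this is an early transition state.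

What does it cost, in electronic energy, to bend each partner into this shape? The setting, unless another is named: free energy (harmonic, 1 M), PBE0-D3(BJ)/def2-SVP//B3LYP-D3(BJ)/def2-SVP, the gas phase, with a barrier measured from the separated molecules. The electronic distortion energy of partner A at B3LYP-D3(BJ)/def2-SVP in the gas phase, 22.0 kcal/mol, is larger than that of partner B, 5.4 kcal/mol. Against that cost stands an electronic interaction energy of -26.8 kcal/mol between the two distorted partners at the transition state at B3LYP-D3(BJ)/def2-SVP in the gas phase.

How high, then, is the barrier? The calculation gives a 14.9 kcal/mol barrier at PBE0-D3(BJ)/def2-SVP//B3LYP-D3(BJ)/def2-SVP in the gas phase, in free energy (harmonic, 1 M), above the separated molecules. Where does the step end? It ends at a reaction energy of -18.4 kcal/mol at PBE0-D3(BJ)/def2-SVP//B3LYP-D3(BJ)/def2-SVP in the gas phase, in free energy (harmonic, 1 M), between the separate, relaxed molecules of the two sides. For steps of this kind the more reliable ωB97M-V/def2-TZVP puts the barrier about 7 kcal/mol higher than PBE0-D3(BJ)/def2-SVP does. For steps of this kind ωB97M-V/def2-TZVP puts the reaction energy about 5 kcal/mol higher than PBE0-D3(BJ)/def2-SVP does, which would make it about -13 kcal/mol in free energy for this step.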